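Which groups sit at the atoms that react in `C[C@@H:3]1[S:9][CH:6]=[C:1]1CC#N>>C/[CH:3]=[C:1](\CC#N)[CH:6]=[S:9]`? C3 bears a methyl group and a hydrogen and is a stereocentre as drawn. C1 bears a cyanomethyl group, C6 bears a hydrogen, and S9 bears no group.

As drawn, from left to right, this step is a four-electron ring opening of a 2H-thiete.

What is the reactant? `C[C@@H:3]1[S:9][CH:6]=[C:1]1CC#N` is a four-membered ring of C3, S9, C6 and C1, with one sulfur atom and three carbon atoms. Its double bond joins C6 and C1.

Which bond is cut? S9-C3 breaks, and the ring opens.

What is new in the product? C1-C3 rises to a double bond, S9-C6 rises to a double bond, and C6-C1 drops to a single bond. `C/[CH:3]=[C:1](/[CH:6]=[S:9])CC#N` is an open chain in which C3 is a doubly bonded carbon and no stereocentre, and S9 is a terminal sulfur atom doubly bonded to C6.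

Measured from the reactant at its lowest located minimum, the two barriers share one level, B3LYP-D3(BJ)/def2-SVP, which also gave geometries and harmonic frequencies; the gas counts as ideal, 1 atm, 298.15 K; in this class one molecule passes through the saddle point. To reach a free energy of activation the electronic barrier is corrected for zero-point energy, for thermal enthalpy and, through minus the temperature times its change, for entropy. This step's barrier goes from 21.7 kcal/mol in electronic energy to 20.0 kcal/mol in free energy: by -1.7 kcal/mol. A lone molecule gives up neither its translation nor much of its rotation on the way up, so the entropy term stays small: -0.3 kcal/mol.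

The class is counted over 106 steps: their median correction is -1.2 kcal/mol, and four in five of them fall between -1.9 kcal/mol and -0.5 kcal/mol; the step told here lies inside that range. A margin of 0.7 kcal/mol around the electronic barrier less 1.2 kcal/mol took in at least four in five of these steps: keep it for a further step. On this step the rule predicts 20.5 kcal/mol, the calculation finds 20.0 kcal/mol, 0.5 kcal/mol away, inside the margin.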